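The question is how high the barrier of the step below stands at each level of theory when all the structures come from a single level of optimisation.

The step as drawn is `CS[C:5](=[S:7])[O:8][CH2:2]/[CH:3]=[CH:9]/C1CC1>>CS[C:5]([S:7][C@H:9](C1CC1)[CH:3]=[CH2:2])=[O:8]`. C5 carries a sulfur atom with a methyl group, the doubly bonded sulfur S7 and the oxygen O8. O8 sits on the methylene carbon C2, C2 is joined to C3, C3 is double-bonded to C9, and C9 bears a cyclopropyl ring. On the way to the product S7-C9 forms and O8-C2 breaks. C5-O8 rises to a double bond and S7-C5 drops to a single bond. C2-C3 rises to a double bond and C3-C9 drops to a single bond.

As drawn, from left to right, this step is a [3,3] rearrangement of an O-allylic thiono compound to the S-allylic thiolo compound, drawn as one step.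

The saddle point and the minima on both sides were optimised at B3LYP-D3(BJ)/def2-SVP, and every other level is a single point on those structures. At the saddle point the reacting atoms form a ring of six atoms, a boat. What barrier does the geometry's own level give? What do the other levels give? How far does each of them stand from the first value?

The setting, unless another is named: electronic energy, B3LYP-D3(BJ)/def2-SVP, the gas phase, with a barrier measured from the reactant at its lowest located minimum. The geometry's own level assigns the step a 23.5 kcal/mol barrier at B3LYP-D3(BJ)/def2-SVP in the gas phase, in electronic energy, above the reactant at its lowest located minimum. Changing the functional on the same basis set, the calculation gives a 27.1 kcal/mol barrier at PBE0-D3(BJ)/def2-SVP//B3LYP-D3(BJ)/def2-SVP in the gas phase, in electronic energy, above the reactant at its lowest located minimum. A third functional on that basis set yields a 30.6 kcal/mol barrier at ωB97X-D/def2-SVP//B3LYP-D3(BJ)/def2-SVP in the gas phase, in electronic energy, above the reactant at its lowest located minimum. Keeping that functional with another basis set leads to a 27.2 kcal/mol barrier at ωB97X-D/6-311+G(d,p)//B3LYP-D3(BJ)/def2-SVP in the gas phase, in electronic energy, above the reactant at its lowest located minimum. The remaining level assigns a 31.4 kcal/mol barrier at M06-2X/6-31G(d)//B3LYP-D3(BJ)/def2-SVP in the gas phase, in electronic energy, above the reactant at its lowest located minimum.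

Now the reaction energies, in the same order. The geometry's own level has a -9.3 kcal/mol reaction energy at B3LYP-D3(BJ)/def2-SVP in the gas phase, in electronic energy, between the reactant and the product, each at its lowest located minimum. The next two levels give a -9.5 kcal/mol reaction energy at PBE0-D3(BJ)/def2-SVP//B3LYP-D3(BJ)/def2-SVP in the gas phase, in electronic energy, between the reactant and the product, each at its lowest located minimum and a -9.5 kcal/mol reaction energy at ωB97X-D/def2-SVP//B3LYP-D3(BJ)/def2-SVP in the gas phase, in electronic energy, between the reactant and the product, each at its lowest located minimum. The remaining two give a -11.4 kcal/mol reaction energy at ωB97X-D/6-311+G(d,p)//B3LYP-D3(BJ)/def2-SVP in the gas phase, in electronic energy, between the reactant and the product, each at its lowest located minimum and a -7.2 kcal/mol reaction energy at M06-2X/6-31G(d)//B3LYP-D3(BJ)/def2-SVP in the gas phase, in electronic energy, between the reactant and the product, each at its lowest located minimum.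

That leaves the shifts of the barrier against the geometry's own level, taken in the same order. To begin with, going from B3LYP-D3(BJ)/def2-SVP to PBE0-D3(BJ)/def2-SVP//B3LYP-D3(BJ)/def2-SVP, in electronic energy in the gas phase, raises the barrier, counted from the reactant at its lowest located minimum, by 3.6 kcal/mol. Next, going from B3LYP-D3(BJ)/def2-SVP to ωB97X-D/def2-SVP//B3LYP-D3(BJ)/def2-SVP, in electronic energy in the gas phase, raises the barrier, counted from the reactant at its lowest located minimum, by 7.1 kcal/mol. With the other basis set, going from B3LYP-D3(BJ)/def2-SVP to ωB97X-D/6-311+G(d,p)//B3LYP-D3(BJ)/def2-SVP, in electronic energy in the gas phase, raises the barrier, counted from the reactant at its lowest located minimum, by 3.7 kcal/mol. Last, going from B3LYP-D3(BJ)/def2-SVP to M06-2X/6-31G(d)//B3LYP-D3(BJ)/def2-SVP, in electronic energy in the gas phase, raises the barrier, counted from the reactant at its lowest located minimum, by 7.9 kcal/mol.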